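`[Au+:4]<-1(<-[C:3](#[C:5]1C)c1c(nc(n([C@H]2S[C@H](CO)C=C2F)c1)=O)[NH2:2])<-[P:1](c1ccccc1)(c1ccccc1)c1ccccc1`

I begin with what the step leaves alone. The sulfur ring keeps its fluorine and its hydroxymethyl arm. The pyrimidinone ring stays whole, and the three phenyl groups stay on P1. Here is the step: `[Au+:4]<-1(<-[C:3](#[C:5]1C)c1c(nc(n([C@H]2S[C@H](CO)C=C2F)c1)=O)[NH2:2])<-[P:1](c1ccccc1)(c1ccccc1)c1ccccc1>>[Au:4](<-[P:1](c1ccccc1)(c1ccccc1)c1ccccc1)[C:3]1=[C:5](C)[NH2+:2]c2nc(n(cc12)[C@H]1S[C@H](CO)C=C1F)=O`. I read the metal first. At the start Au4 bears triphenylphosphine. C3 and C5 together make one side-on hold on Au4. Energies and coordinates were computed with OrbMol v2, a neural network potential. The system is a cation with one charge, computed without a counterion. N2 is the amino nitrogen, on the ring carbon beside the one that holds C3, and C5 carries the methyl. By the drawing, C5-N2 forms while Au4-C5 breaks. What happens here is the closure of a five-membered ring by a neighbouring heteroatom on a gold-bound alkyne. I check the new ring in the end drawing: N2, C5, C3 and two carbons of the pyrimidinone ring. There Au4 sits on C3 alone, and N2 carries two hydrogens and the positive charge.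

The forecaster was given the structures, the type of step, the method and a remark on the start, and no number. The forecaster took the phosphine for a strong donor that kept the gold soft and left the alkyne only moderately electrophilic, with the metal leaning toward C3, on the view that C5 with its methyl bore positive charge better; that view is probably mistaken, as C3, conjugated with the pyrimidinone ring, should bear it better. Attack at C5 was read as pushing the metal onto C3 as a true sigma vinyl bond, with gold slipping away from C5 and not cleanly dissociating. The forecaster judged N2 a poor nucleophile, its lone pair delocalised into the electron-poor ring, and reasoned that it had to twist out of that conjugation to attack. The endo closure added a strained approach across a bent alkyne, and the forecaster settled on a moderate barrier. At the end, the charge sat on a pyramidal ammonium-like nitrogen, with no base to take a proton and nothing around it to solvate it, and this offset the gain of the new sigma bonds, despite some relief from the electron-rich vinyl gold; the forecaster called the step mildly uphill. The forecaster reasoned that an uphill step implied a late saddle point, with C5 and N2 already fairly near each other and Au4 and C5 well apart.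

Now the calculation. OrbMol v2 was fitted to ωB97M-V/def2-TZVPD, and a small network taught at that level on like steps corrected its electronic energies. Zero-point energy is left out of the electronic energies. The zero is the first minimum, in gas-phase electronic energy. The closure costs a 23.2 kcal/mol barrier. The barrier is that of one initial conformer. The step ends 4.6 kcal/mol above its start. The tally adds 18.6 kcal/mol for the reverse step. What did the forecast make of the energies? On the barrier the forecaster offered 21.0 kcal/mol, which is 2.2 kcal/mol too low. The forecast of 6.0 kcal/mol for the end minus the start proved 1.4 kcal/mol too high.

I follow the metal next. At the top of the barrier Au4-C3 comes to 2.10 Å; it is 2.31 Å in the starting form and 2.06 Å in the final form. The angle Au4-C3-C5 moves from 73° in the starting form to 117° at the top of the barrier and to 134° in the final form. The angle P1-Au4-C3 is 169° both at the top of the barrier and in the final form. In the starting form Au4-P1 is 2.30 Å, at the top of the barrier 2.30 Å, in the final form 2.31 Å. I look at the carbon pair. In the starting form C3-C5 is 1.23 Å, at the top of the barrier 1.26 Å, in the final form 1.34 Å. Then I take the atoms the forecast named. At the top of the barrier C5-N2 is 2.25 Å, in the final form 1.53 Å. On C5-N2 at the transition state the forecaster offered 1.90 Å, which is 0.35 Å too short. One contact remains. Au4-C5 is 2.90 Å at the top of the barrier, against 2.28 Å in the starting form and 3.14 Å in the final form. For Au4-C5 in the transition state the forecast stood at 2.75 Å, 0.15 Å too short.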